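You ask: how high is the barrier of this step, when one saddle point seems to carry several numbers?

Begin with the drawing: `COC(=O)[N-:7]/[N+:5](C)=[N:4]/C.CO[CH:2]=[CH2:8]>>COC(=O)[N:7]1[N:5](C)[N:4](C)[CH2:8][C@H:2]1OC`. N7 bears the ester group and a formal negative charge. Its neighbour N5 bears a methyl group and a formal positive charge, and N4 bears a second methyl group. On the other partner, C2 bears the methoxy group and C8 is a methylene end. N4-C8 and N7-C2 are the new bonds, while N4-N5 and C8-C2 each drop to a single bond. The product is a five-membered ring. The transition state is exo.

As drawn, from left to right, this step is a 1,3-dipolar cycloaddition of an azimine to an alkene.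

From the structures one would expect the nucleophilic C8 to reach toward an electron-poor N4. One would also expect the ester-stabilised N7 to approach C2, with the alkoxy group supporting partial positive character there. The forecaster reasoned that this polarity match would lower the barrier relative to a plain alkene. The forecaster reasoned that two new single bonds would replace one carbon-carbon pi bond and the pi system of the dipole. It expected a clearly exothermic step. It reasoned that the gain would be reduced because two adjacent nitrogen-nitrogen single bonds would be weak and the ester group would lose its conjugation with the anionic nitrogen.

Now fix the convention: unless the sentence names something else, read every energy as electronic energy at ωB97M-V/def2-TZVP on geometries from B3LYP-D3(BJ)/def2-SVP in the gas phase and every barrier as measured from the separated molecules. On that footing the calculation arrives at a barrier that comes to 15.0 kcal/mol above the separated molecules, in electronic energy at ωB97M-V/def2-TZVP//B3LYP-D3(BJ)/def2-SVP in the gas phase. The blind forecast of 14.0 kcal/mol for the barrier in electronic energy above the separated molecules at ωB97M-V/def2-TZVP//B3LYP-D3(BJ)/def2-SVP in the gas phase lies 1.0 kcal/mol under the calculated value and counts as a hit.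

Now climb the ladder of energies, keeping the same saddle point. The first rung is a barrier that comes to 16.0 kcal/mol above the separated molecules, in electronic energy with zero-point energy at ωB97M-V/def2-TZVP//B3LYP-D3(BJ)/def2-SVP in the gas phase. The next is a barrier that comes to 15.4 kcal/mol above the separated molecules, in enthalpy at ωB97M-V/def2-TZVP//B3LYP-D3(BJ)/def2-SVP in the gas phase. Then comes a barrier that comes to 29.1 kcal/mol above the separated molecules, in free energy (harmonic, 1 atm) at ωB97M-V/def2-TZVP//B3LYP-D3(BJ)/def2-SVP in the gas phase.

The treatment of low modes after Grimme gives each vibration an entropy between that of a harmonic oscillator and that of a free rotor, closer to the rotor the softer the vibration, and it leaves zero-point energy and enthalpy harmonic. With that treatment you get a barrier that comes to 29.4 kcal/mol above the separated molecules, in free energy (low modes after Grimme, 1 atm) at ωB97M-V/def2-TZVP//B3LYP-D3(BJ)/def2-SVP in the gas phase. The change of standard state brings a barrier that comes to 27.2 kcal/mol above the separated molecules, in free energy (harmonic, 1 M) at ωB97M-V/def2-TZVP//B3LYP-D3(BJ)/def2-SVP in the gas phase. Its partner with the softened modes is a barrier that comes to 27.5 kcal/mol above the separated molecules, in free energy (low modes after Grimme, 1 M) at ωB97M-V/def2-TZVP//B3LYP-D3(BJ)/def2-SVP in the gas phase.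

Next, hold the structures still and change the method. Keeping the structures of the saddle point and of the minima on both sides as B3LYP-D3(BJ)/def2-SVP gave them, the barrier in electronic energy above the separated molecules in the gas phase is 7.1 kcal/mol at B3LYP-D3(BJ)/def2-SVP, 12.7 kcal/mol at M06-2X/6-311+G(d,p), 11.0 kcal/mol at M06-2X/6-31G(d), 6.8 kcal/mol at PBE0-D3(BJ)/def2-SVP and 15.0 kcal/mol at ωB97M-V/def2-TZVP. Seen as shifts, going from B3LYP-D3(BJ)/def2-SVP to M06-2X/6-311+G(d,p)//B3LYP-D3(BJ)/def2-SVP, in electronic energy in the gas phase, raises the barrier, counted from the separated molecules, by 5.6 kcal/mol. Likewise, going from B3LYP-D3(BJ)/def2-SVP to M06-2X/6-31G(d)//B3LYP-D3(BJ)/def2-SVP, in electronic energy in the gas phase, raises the barrier, counted from the separated molecules, by 3.9 kcal/mol. Going from B3LYP-D3(BJ)/def2-SVP to PBE0-D3(BJ)/def2-SVP//B3LYP-D3(BJ)/def2-SVP, in electronic energy in the gas phase, moves the barrier, counted from the separated molecules, by 0.3 kcal/mol: the two values count as about the same.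

Solvent enters last. With the first solvent, going from the gas phase to a conductor-like polarizable continuum model of acetonitrile at B3LYP-D3(BJ)/def2-SVP, in electronic energy, raises the barrier, counted from the separated molecules, by 4.0 kcal/mol, and going from the gas phase to the SMD (solvation model based on density) continuum model of acetonitrile at B3LYP-D3(BJ)/def2-SVP, in electronic energy, raises the barrier, counted from the separated molecules, by 3.5 kcal/mol. With the second, going from the gas phase to a conductor-like polarizable continuum model of toluene at B3LYP-D3(BJ)/def2-SVP, in electronic energy, raises the barrier, counted from the separated molecules, by 2.3 kcal/mol, and going from the gas phase to the SMD (solvation model based on density) continuum model of toluene at B3LYP-D3(BJ)/def2-SVP, in electronic energy, raises the barrier, counted from the separated molecules, by 1.2 kcal/mol.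

Finally, see where the step leads. The path ends with a reaction energy of -36.0 kcal/mol between the minima at the two ends of the path, in electronic energy at ωB97M-V/def2-TZVP//B3LYP-D3(BJ)/def2-SVP in the gas phase. A second value is a reaction energy of -31.0 kcal/mol between the minima at the two ends of the path, in electronic energy at B3LYP-D3(BJ)/def2-SVP in the gas phase. A third is a reaction energy of -49.7 kcal/mol between the separate, relaxed molecules of the two sides, in electronic energy at ωB97M-V/def2-TZVP//B3LYP-D3(BJ)/def2-SVP in the gas phase. The blind forecast of -26.0 kcal/mol for the reaction energy in electronic energy between the separate, relaxed molecules of the two sides at ωB97M-V/def2-TZVP//B3LYP-D3(BJ)/def2-SVP in the gas phase lies 23.7 kcal/mol over the calculated value.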